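The problem as set: the reaction is `C=[C:7]([C:5](=O)O)[C:9](=O)[N:6](C)C>>C[N:6](C)[C:5](=O)O.C=[C:7]=[C:9]=O`. How high is the barrier above the reactant, and where does the transition state stand between the two sides?

The RGD1 data set reports no path followed from this saddle point at a DFT level; it assigned the saddle point to this reaction with a trained classifier. The saddle point and the energies are the set's: electronic energies at B3LYP-D3/TZVP in the gas phase, each side as the set optimised it, each molecule on its own. Ours, at B3LYP-D3(BJ)/def2-SVP on the set's geometries, are the bond orders (Wiberg, IAO basis) and the IAO charges.

What has to be known at the outset is which bonds change. In the reactant `C=[C:7]([C:5](=O)O)[C:9](=O)[N:6](C)C`, C7 carries both the carboxyl carbon C5 and the amide carbon C9, and N6 is bonded to C9. In the products N6 is bonded to C5 in `C[N:6](C)[C:5](=O)O`, and C7 and C9 remain joined in `C=[C:7]=[C:9]=O`. So N6-C5 forms, while C5-C7 breaks and N6-C9 breaks. The reacting atoms form a ring of four atoms at the transition state.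

What would one say from the structures alone? The forecaster reasoned that a four-membered ring is costly and that the nitrogen lone pair would have to twist out of amide conjugation before binding C5. It expected a barrier above the reaction energy for that reason, and it thought that a nitrogen bridging the two carbonyl carbons would soften the cost somewhat. The forecaster judged that N6-C9 should be considerably elongated, since the developing ketene carbon would release the nitrogen readily. It expected C5-C7 to break substantially too, but it thought the ring would limit the opening while N6 bridges.

How high is the climb, then? The calculation finds a barrier of 68.4 kcal/mol above the reactant. On the height: the blind forecast of 80.0 kcal/mol for the barrier lies 11.6 kcal/mol over the calculated value. What lies on the other side? The products stand at a 41.9 kcal/mol reaction energy. The way back has a 26.5 kcal/mol reverse barrier above the separate products.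

How stretched are the bonds in the ring? The optimised saddle point has N6-C5 at 1.54 Å and C5-C7 at 2.12 Å and N6-C9 at 1.68 Å at the transition state. The forecast of 2.00 Å for C5-C7 is 0.12 Å shorter than the calculated value and counts as a hit. For the nitrogen's old bond, the forecast of 2.10 Å for N6-C9 is 0.42 Å longer than the calculated value. How far has the change in bond order come? On average the three forming and breaking bonds stand at 60% of their change in bond order. The saddle point is central.

The answer: a barrier of 68.4 kcal/mol above the reactant at B3LYP-D3/TZVP; a central transition state.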